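The bonds that have to be made and broken carry their atom labels in the reaction as drawn: `CC(C)=[C:1]=[O:6].CO[C:8](C)=[C:4]=O>>CO[C@:8]1(C)[C:1](=C(C)C)[O:6][C:4]1=O`. The step drawn here, read from left to right, is a [2+2] cycloaddition of two ketenes to a 4-alkylidene beta-lactone (the diketene type).

The new bonds are C8-C1 and C4-O6, while C8-C4 and C1-O6 each drop to a single bond. No atom leaves either molecule. The molecule that supplies C1 and O6 is dimethylketene: C1 carries a double bond to O6 and another double bond to a carbon bearing two methyl groups. The other molecule is a ketene with two different groups at one end. C8 bears a methoxy group and a methyl group and is double-bonded to C4, and C4 is in turn double-bonded to an oxygen that has no label. Dimethylketene thus brings its carbon-oxygen double bond, C1-O6, to the reaction, and the methoxy-substituted ketene brings its carbon-carbon double bond, C8-C4. The new bonds pair these two crosswise: C8, the carbon with the methoxy group, joins the ketene carbon C1, and the carbonyl carbon C4 joins the oxygen O6.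

The product holds a new four-membered ring of three carbons and one oxygen, running C8, C1, O6, C4. C8 now bears four different substituents, the methoxy group, the methyl group, C1 and C4, and it is drawn as a stereocentre with one configuration, where neither reactant has a stereocentre. C1 now bears the ring oxygen O6 and keeps its double bond to the carbon with the two methyl groups outside the ring, and C4 is now the carbonyl carbon of the lactone.

Electronic energies in the gas phase, barriers from the separated molecules; both levels on geometries from B3LYP-D3(BJ)/def2-SVP. This step's barrier is 12.7 kcal/mol at B3LYP-D3(BJ)/def2-SVP and 15.9 kcal/mol at ωB97M-V/def2-TZVP: it moves by +3.2 kcal/mol. Its class, 266 steps computed alike, has a median of +2.4 kcal/mol for that change, with eight of ten from +0.7 kcal/mol to +3.4 kcal/mol: this step lies inside that span. A next step of this class computed alike: its barrier at B3LYP-D3(BJ)/def2-SVP plus the class's median, give or take 1.7 kcal/mol, is what to expect at ωB97M-V/def2-TZVP: it held in eight of ten or more of these steps. For this step too the sum came within the allowance: 15.1 kcal/mol, 0.8 kcal/mol from its barrier at ωB97M-V/def2-TZVP.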